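`c1n[n:7]([CH3:4])[c:5](=[O:9])o1`

Look at the ring of four atoms that the reacting atoms C4, N7, C5 and O9 form at the saddle point. Where do these atoms stand at the start? In the reactant `c1n[n:7]([CH3:4])[c:5](=[O:9])o1` the methyl carbon C4 is bonded to the ring nitrogen N7, N7 is bonded to the carbonyl carbon C5, and C5 carries the oxygen O9 outside the heterocycle. In the product `c1n[n:7][c:5]([O:9][CH3:4])o1` the methyl group hangs on O9. You can read the bookkeeping straight off the two drawings. C4-N7 breaks. C4-O9 forms. C5-O9 drops to a single bond. N7-C5 rises to a double bond. The methyl group walks from nitrogen to oxygen across C5, and the oxadiazole skeleton keeps all its atoms.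

Now the question that concerns us today. How high is the barrier of this methyl shift, and how does the number depend on the level that is asked? You need a convention before any energy is named: unless something else is named, an energy here is an electronic energy at B3LYP-D3(BJ)/def2-SVP in the gas phase, and a barrier is counted from the minimum at the reactant end of the path. The saddle point and both minima were optimised at B3LYP-D3(BJ)/def2-SVP, and every other level is a single point on those structures. For the geometry's own level the result is an 85.0 kcal/mol barrier in electronic energy above the minimum at the reactant end of the path at B3LYP-D3(BJ)/def2-SVP in the gas phase.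

What do the other levels give? Take them one by one. Leaving the dispersion term away, you get an 85.0 kcal/mol barrier in electronic energy above the minimum at the reactant end of the path at B3LYP/def2-SVP//B3LYP-D3(BJ)/def2-SVP in the gas phase. Next in line stands an 88.6 kcal/mol barrier in electronic energy above the minimum at the reactant end of the path at M06-2X/def2-TZVP//B3LYP-D3(BJ)/def2-SVP in the gas phase. The third single point yields an 85.0 kcal/mol barrier in electronic energy above the minimum at the reactant end of the path at ωB97M-V/def2-TZVP//B3LYP-D3(BJ)/def2-SVP in the gas phase.

And the energy between the two ends of the path? The optimisation level has a reaction energy in electronic energy between the minima at the two ends of the path at B3LYP-D3(BJ)/def2-SVP in the gas phase that comes to 27.0 kcal/mol. The single points, in the same order, bring a reaction energy in electronic energy between the minima at the two ends of the path at B3LYP/def2-SVP//B3LYP-D3(BJ)/def2-SVP in the gas phase that comes to 26.2 kcal/mol. Then comes a reaction energy in electronic energy between the minima at the two ends of the path at M06-2X/def2-TZVP//B3LYP-D3(BJ)/def2-SVP in the gas phase that comes to 21.4 kcal/mol. The list closes with a reaction energy in electronic energy between the minima at the two ends of the path at ωB97M-V/def2-TZVP//B3LYP-D3(BJ)/def2-SVP in the gas phase that comes to 22.6 kcal/mol.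

Now set each barrier against that of the geometry's own level. In electronic energy in the gas phase, the change from B3LYP-D3(BJ)/def2-SVP to B3LYP/def2-SVP//B3LYP-D3(BJ)/def2-SVP moves the barrier, counted from the minimum at the reactant end of the path, by 0.1 kcal/mol, which counts as about the same. In electronic energy in the gas phase, the change from B3LYP-D3(BJ)/def2-SVP to M06-2X/def2-TZVP//B3LYP-D3(BJ)/def2-SVP raises the barrier, counted from the minimum at the reactant end of the path, by 3.5 kcal/mol. In electronic energy in the gas phase, the change from B3LYP-D3(BJ)/def2-SVP to ωB97M-V/def2-TZVP//B3LYP-D3(BJ)/def2-SVP moves the barrier, counted from the minimum at the reactant end of the path, by 0.0 kcal/mol, which counts as about the same.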